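Start at the reactant end of the path and trust only what is drawn: `COc1cccc[n:7]1.C1CC1[CH2:2][Cl:5]>>COc1cccc[n+:7]1[CH2:2]C1CC1.[Cl-:5]`. The left-hand side holds two neutral molecules. One is a six-membered ring with N7 in it and a methoxy group on the ring carbon next to N7. The ring around N7 holds five carbons and N7 itself. The other molecule carries a three-membered carbon ring, and its methylene carbon C2 stands between that ring and Cl5. On the right, N7 bears a formal positive charge and is bonded to C2, and Cl5 stands alone as an anion. The new group on N7 is the methylene carbon C2 with its three-membered ring still attached. Two bonds are at stake: N7-C2 forms and C2-Cl5 breaks. Count the atoms that matter: N7 on one side, C2 and Cl5 on the other. The methoxy group and the three-membered ring keep their bonds on both sides.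

The step drawn here, read from left to right, is a Menshutkin-type alkylation of an azine at nitrogen by an alkyl halide.

A name proves nothing about this path, so each claim gets checked against the calculation. Energies and bond orders take a calculation. For every number from here on, the level is B3LYP-D3(BJ)/ma-def2-SVP (with p functions on hydrogen) in a conductor-like polarizable continuum model of acetonitrile and the energies are given in electronic energy, unless something else is named; a barrier is counted from the complex of the two partners; the geometries were optimised in that medium too. The bond orders are of Wiberg's kind, in the IAO basis.

At a point on the climb, how far apart are N7 and C2, and what bond order does C2-Cl5 keep? At 24% of the stretch of the path in which the bonds change the electronic energy at B3LYP-D3(BJ)/ma-def2-SVP (with p functions on hydrogen) in a conductor-like polarizable continuum model of acetonitrile is 13.6 kcal/mol above the complex of the two partners, with N7-C2 at 2.53 Å (bond order 0.09), C2-Cl5 at 2.23 Å (0.62).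

Where does the transition state lie? The transition state lies at 42% of the stretch of the path in which the bonds change. How high is that saddle point? The optimised structure carries a barrier of 15.9 kcal/mol in electronic energy above the complex of the two partners at B3LYP-D3(BJ)/ma-def2-SVP (with p functions on hydrogen) in a conductor-like polarizable continuum model of acetonitrile. Beside it stands a barrier of 23.6 kcal/mol in electronic energy above the complex of the two partners at ωB97M-V/def2-TZVP//B3LYP-D3(BJ)/ma-def2-SVP (with p functions on hydrogen) in a conductor-like polarizable continuum model of acetonitrile.

How far have the two bonds changed at that saddle point? The two forming and breaking bonds have made 41% of their change in bond order at the transition state, on average: by that measure (under 40% early, over 60% late) it is central; where it lies on the way, in per cent of the stretch, is another measure. Do they change together or one after the other? Along the path C2-Cl5 changes before N7-C2. And where does each bond reach the midpoint of its change? C2-Cl5 reaches half of its change at 35% of the stretch of the path in which the bonds change, and N7-C2 reaches half of its change at 64% of that stretch.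

C2 is the one atom in both changing bonds. Past the transition state, look again at C2-Cl5: what bond order is left, and how far does N7 stand from C2? At 76% of the stretch of the path in which the bonds change the electronic energy at B3LYP-D3(BJ)/ma-def2-SVP (with p functions on hydrogen) in a conductor-like polarizable continuum model of acetonitrile is 7.6 kcal/mol above the complex of the two partners, with N7-C2 at 1.92 Å (bond order 0.61), C2-Cl5 at 2.85 Å (0.08). The point at 76% of that stretch is not the path's end: its energy stands 26.7 kcal/mol above the minimum at the product end of the path. The calculation gives a -19.1 kcal/mol reaction energy in electronic energy between the minima at the two ends of the path at B3LYP-D3(BJ)/ma-def2-SVP (with p functions on hydrogen) in a conductor-like polarizable continuum model of acetonitrile. On the same geometries the more reliable ωB97M-V/def2-TZVP gives this step a reaction energy of -11.6 kcal/mol.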